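`C[S@@:4]([CH2:9][C:8](c1ccc(F)cc1)=[CH2:7])=[O:2]`

Five atoms make up the ring in which the bonds change: S4, O2, C7, C8 and C9. They belong to one molecule, and the step as drawn is `C[S@@:4]([CH2:9][C:8](c1ccc(F)cc1)=[CH2:7])=[O:2]>>C[S:4][O:2][CH2:7][C:8](c1ccc(F)cc1)=[CH2:9]`. As drawn, from left to right, this step is a [2,3]-sigmatropic rearrangement of an allylic sulfoxide or selenoxide (the Mislow-Evans type).

On the left, S4 carries a methyl group, the oxygen O2 and the methylene carbon C9. C9 is bonded to C8, and C8 bears the fluorophenyl group and a double bond to the methylene end C7. The chain O2, S4, C9, C8, C7 is open between its two ends, and joining those ends gives the ring of five atoms. S4 is drawn as a stereocentre on the left and carries no such mark on the right.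

On the right, O2 stands between S4 and C7, S4 keeps its methyl group, and C8 bears the fluorophenyl group with its double bond now to C9. C8 is bonded to C7 and C9 on both sides, and the position of its double bond is what differs. Both sides hold the same atoms: one molecule turns into its isomer.

Read across the arrow, C7-O2 is the new bond and C9-S4 is lost. C8-C9 rises to a double bond, C7-C8 drops to a single bond and S4-O2 drops to a single bond.

Following the step takes energies and bond orders. Unless something else is named, an energy here is an electronic energy at B3LYP-D3(BJ)/def2-SVP in the gas phase and a barrier is counted from the minimum at the reactant end of the path. The bond orders are of Wiberg's kind, in the IAO basis and the charges are IAO charges. The two bonds to look at are C7-O2, drawn on the right only, and C9-S4, drawn on the left only. The point at 3% of the stretch of the path in which the bonds change has an electronic energy at B3LYP-D3(BJ)/def2-SVP in the gas phase of 3.6 kcal/mol above the minimum at the reactant end of the path, with 2.59 Å for C7-O2 (bond order 0.07), 1.95 Å for C9-S4 (0.75).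

The path has a single stage. Where does the transition state lie? 51% of the stretch of the path in which the bonds change lies before the transition state. Judged by how far the bond changes have come at the transition state, 46% on average (under 40% early, over 60% late), the transition state is central; the per cent of the stretch says where it lies on the way, which is another measure.

The energy of the passage through the ring comes next. How high is the barrier that the five atoms have to cross? The path has a barrier of 13.4 kcal/mol in electronic energy above the minimum at the reactant end of the path at B3LYP-D3(BJ)/def2-SVP in the gas phase. Beside it stands a barrier of 25.8 kcal/mol in electronic energy above the minimum at the reactant end of the path at ωB97M-V/def2-TZVP//B3LYP-D3(BJ)/def2-SVP in the gas phase.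

Where do C7-O2 and C9-S4 stand in the middle of the stretch in which the bonds change? The point at 50% of the stretch of the path in which the bonds change has an electronic energy at B3LYP-D3(BJ)/def2-SVP in the gas phase of 13.4 kcal/mol above the minimum at the reactant end of the path, with 2.07 Å for C7-O2 (bond order 0.36), 2.44 Å for C9-S4 (0.39). The path goes on beyond the point at 50% of that stretch: the energy there is still 24.9 kcal/mol above the minimum at the product end of the path. The step has a reaction energy that comes to -11.5 kcal/mol in electronic energy between the minima at the two ends of the path at B3LYP-D3(BJ)/def2-SVP in the gas phase. Oxidised sulfur needs a larger basis than def2-SVP. B3LYP-D3(BJ)/def2-SVP puts this step's reaction energy too low: on the same geometries ωB97M-V/def2-TZVP gives -0.6 kcal/mol. By experiment, the equilibrium between an allylic sulfoxide and its sulfenate usually lies on the side of the sulfoxide.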